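On the alkene `COC[CH:6]=[C:9](C)C`, C9 carries two methyl groups and no hydrogen, while C6 carries one hydrogen and a methoxymethyl chain. The partner, `[N-:5]=[N+:8]=[O:2]`, is a chain of three atoms with O2 at one end, N5 at the other and N8 in the middle, and it holds no carbon at all. The formal positive charge stands on N8 and the formal negative charge on N5. The step as drawn is `[N-:5]=[N+:8]=[O:2].COC[CH:6]=[C:9](C)C>>COC[C@@H:6]1[O:2][N:8]=[N:5][C:9]1(C)C`.

Which atoms end up joined? O2 joins C6, the carbon with the methoxymethyl chain, and N5 joins C9, the carbon with the two methyl groups. Two bonds form, O2-C6 and N5-C9. C6-C9 drops to a single bond, and O2-N8 drops to a single bond. The product is a five-membered ring of C6, O2, N8, N5 and C9, with both methyl groups still on C9 and the methoxymethyl chain still on C6. The step drawn here, read from left to right, is a 1,3-dipolar cycloaddition of nitrous oxide to an alkene.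

Where does the energy of this step come from, and how high is the barrier? The saddle point and the minima on both sides were optimised at B3LYP-D3(BJ)/def2-SVP. At the saddle point the reacting atoms form a ring of five atoms. What follows is electronic energy at B3LYP-D3(BJ)/def2-SVP in the gas phase, with each barrier counted from the separated molecules, wherever nothing else is named. For the passage through that saddle point, the calculation arrives at a barrier of 23.5 kcal/mol in electronic energy above the separated molecules at B3LYP-D3(BJ)/def2-SVP in the gas phase. Between the two ends of the step lies a reaction energy that comes to -10.6 kcal/mol in electronic energy between the separate, relaxed molecules of the two sides at B3LYP-D3(BJ)/def2-SVP in the gas phase.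

That leaves an open question: what do other levels make of this one saddle point? Each of them is a single-point energy on the structures from that optimisation, and three remain to be taken in turn.

What does B3LYP-D3(BJ)/def2-TZVP give? The saddle point now stands at a barrier of 27.5 kcal/mol in electronic energy above the separated molecules at B3LYP-D3(BJ)/def2-TZVP//B3LYP-D3(BJ)/def2-SVP in the gas phase. From B3LYP-D3(BJ)/def2-SVP to B3LYP-D3(BJ)/def2-TZVP//B3LYP-D3(BJ)/def2-SVP the barrier, counted from the separated molecules, rises by 4.0 kcal/mol; both barriers are in electronic energy in the gas phase. The two ends of the step are now separated by a reaction energy that comes to -5.9 kcal/mol in electronic energy between the separate, relaxed molecules of the two sides at B3LYP-D3(BJ)/def2-TZVP//B3LYP-D3(BJ)/def2-SVP in the gas phase.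

And ωB97X-D/def2-SVP, which brings in the second functional? Here the computed figure is a barrier of 28.3 kcal/mol in electronic energy above the separated molecules at ωB97X-D/def2-SVP//B3LYP-D3(BJ)/def2-SVP in the gas phase. From B3LYP-D3(BJ)/def2-SVP to ωB97X-D/def2-SVP//B3LYP-D3(BJ)/def2-SVP the barrier, counted from the separated molecules, rises by 4.8 kcal/mol; both barriers are in electronic energy in the gas phase. For the two ends, this calculation has a reaction energy that comes to -14.9 kcal/mol in electronic energy between the separate, relaxed molecules of the two sides at ωB97X-D/def2-SVP//B3LYP-D3(BJ)/def2-SVP in the gas phase.

One level is left, ωB97X-D/def2-TZVP, and what does it give? The saddle point there comes out with a barrier of 32.6 kcal/mol in electronic energy above the separated molecules at ωB97X-D/def2-TZVP//B3LYP-D3(BJ)/def2-SVP in the gas phase. The two ends of the step stand at a reaction energy that comes to -10.2 kcal/mol in electronic energy between the separate, relaxed molecules of the two sides at ωB97X-D/def2-TZVP//B3LYP-D3(BJ)/def2-SVP in the gas phase. From B3LYP-D3(BJ)/def2-SVP to ωB97X-D/def2-TZVP//B3LYP-D3(BJ)/def2-SVP the barrier, counted from the separated molecules, rises by 9.1 kcal/mol; both barriers are in electronic energy in the gas phase.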